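The structure under study is `c12ccc([cH:1][c:5]2[c:8]([cH:3]c(=O)n1C)-[c:10]1[c:4](C(F)([F:2])F)ccc[cH:6]1)[C@@](OC)(c1n(cnc1)C)c1ccc(Cl)cc1`. The walk begins at the fully substituted stereocentre. This carbon holds a methoxy group, a para-chlorophenyl ring, an imidazole ring with a methyl group on nitrogen, and a bond into the benzene half of a quinolinone. From that bond the path crosses the benzene half of the fused system and enters the lactam half, whose nitrogen carries a methyl group and whose carbonyl carbon is bonded to C3. C3 is bonded to C8, and C8 carries the outer benzene ring through C8-C10. That single bond between two aromatic rings is the moving part, with the outer ring and the quinolinone as the two halves that turn against each other. No bond forms or breaks: this is a biaryl-type turn through the plane. The drawing leaves several matters open. Which atoms pass each other on the way through the plane? How far from the plane do the rings stand before the turn begins? Which contacts tighten at the top, and does the axis stretch or the outer ring splay in response? How much energy does the passage cost, and do start and end lie level? OrbMol v2 (a neural network potential) yielded both geometries and energies. The neighbours of the axis come first. Next to the axis, C4 bears a trifluoromethyl group, C6 bears a hydrogen, C5 belongs to a fused ring and C3 bears a hydrogen. Of the ways through the plane, the path followed here is this one: at the top C5 faces C6 and C3 faces C4. A second flat form, C5 beside C4, was left out. The shape at the three points follows. At the top the twist about C8-C10 comes to 10°; it is about 85° at the outset and about 85° at the finish. The torsion C5-C8-C10-C4 measures 169° at the top. Two contacts mark the passage. At the top, where C5 meets C6, H1···H6 is down to 1.71 Å. At the top, where C3 meets C4, H3···F2 is down to 2.04 Å. The bond itself and the angle at C10 come next. C8-C10 is 1.49 Å at the outset, 1.51 Å at the top and 1.49 Å at the finish. At the top the angle C8-C10-C4 comes to 125°; it is 123° at the outset and 123° at the finish. The energies complete the account. The measure is gas-phase electronic energy, from the starting minimum. The turn requires a climb of 24.9 kcal/mol to the saddle point. The path began from a single initial conformer. End minus start comes to 0.8 kcal/mol, and the two count as level. The potential imitates ωB97M-V in def2-TZVPD.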